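On seeing `Fc1ccc([C@@H:2]([CH2:7][CH:8]=[CH2:6])[CH:5]=[CH2:3])cc1` beside `Fc1ccc(/[CH:2]=[CH:5]/[CH2:3][CH2:6][CH:8]=[CH2:7])cc1`, the forecaster thought of a shift within a chain of six carbons. As drawn, C7-C2 breaks, C6-C3 forms, C8-C7 and C2-C5 rise to double bonds, and C6-C8 and C5-C3 drop to single bonds. The reacting atoms form a ring of six atoms at the saddle point, and the shape asked about is the boat.

The forecaster reasoned that the boat should cost more than the alternative arrangement of the same six carbons. It reasoned that the two three-carbon halves would face each other and that their central carbons would repel. The fluorophenyl group stands on C2. The forecaster argued that this group should support the character developing at C2 as its bond to C7 loosens, and that it should trim the barrier. The fluorine atom was thought to count for hardly anything, being remote from the reacting carbons. From these considerations the forecaster expected a saddle point of two weakly coupled fragments, with the breaking bond stretched somewhat beyond the forming one. The barrier was expected to come from the value for the unsubstituted chain, with an added cost for the boat and a deduction for the aryl group. The forecaster judged that the transition state would be central between the two sides.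

The geometry comes before any energy. The optimised saddle point has a single imaginary frequency of 434i cm-1, and in it the new bond appears as a C6-C3 distance of 2.34 Å at the transition state. On that length, the forecast of 2.15 Å for C6-C3 was 0.19 Å too short. For reference, the same pair of atoms ends at a C6-C3 distance of 1.55 Å at the product end of the path. The bond that is given up starts from a C7-C2 distance of 1.56 Å at the reactant end of the path. In the saddle-point structure the calculation finds a C7-C2 distance of 2.28 Å at the transition state. The forecast of 2.25 Å for C7-C2 was 0.03 Å too short, which counts as a hit. Set side by side, C6-C3 at the transition state, 2.34 Å, is longer than C7-C2, 2.28 Å. The guess that the breaking bond would be the longer of the two did not hold.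

The height of the saddle point is the next question. Throughout what follows, energies are given in electronic energy at M06-2X/def2-TZVP//B3LYP-D3(BJ)/def2-SVP in the gas phase, unless something else is named, and a barrier is counted from the reactant at its lowest located minimum. The choice of functional is worth seeing on this case: the barrier in electronic energy above the reactant at its lowest located minimum in the gas phase, always with the saddle point and the minima on both sides as optimised at B3LYP-D3(BJ)/def2-SVP, comes to 34.5 kcal/mol at B3LYP-D3(BJ)/def2-SVP, 36.6 kcal/mol at B3LYP/6-31G(d), 34.4 kcal/mol at B3LYP-D3(BJ)/6-31G(d), 43.9 kcal/mol at ωB97X-D/6-311+G(d,p) and 41.2 kcal/mol at M06-2X/def2-TZVP. The surroundings of the molecule can be put to the same question, and going from the gas phase to the SMD (solvation model based on density) continuum model of toluene at B3LYP-D3(BJ)/def2-SVP, in electronic energy, moves the barrier, counted from the reactant at its lowest located minimum, by 0.4 kcal/mol, which counts as about the same. At the reference level the climb amounts to a barrier of 41.2 kcal/mol in electronic energy above the reactant at its lowest located minimum at M06-2X/def2-TZVP//B3LYP-D3(BJ)/def2-SVP in the gas phase. Regarding this energy, the blind forecast of 37.0 kcal/mol for the barrier in electronic energy above the reactant at its lowest located minimum at M06-2X/def2-TZVP//B3LYP-D3(BJ)/def2-SVP in the gas phase was 4.2 kcal/mol too low. Across the whole step the calculation yields a -4.5 kcal/mol reaction energy in electronic energy between the separate, relaxed molecules of the two sides at M06-2X/def2-TZVP//B3LYP-D3(BJ)/def2-SVP in the gas phase.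

What remains is how far the bonds have come at the saddle point. For this analysis, the bond orders are of Wiberg's kind, in the IAO basis and the charges are IAO charges, at B3LYP-D3(BJ)/def2-SVP. The two bonds between the fragments are C6-C3 with a bond order of 0.32 at the transition state and C7-C2 with a bond order of 0.35. Within the fragments stand C8-C7 with a bond order of 1.47, C2-C5 with a bond order of 1.39 and C6-C8 with a bond order of 1.51. Expressed as progress, C6-C3 has covered 33% of the way to its product bond order, while C7-C2 has covered 63% of the way to its product bond order. In the computed path along the path the bonds change in one stage, and the two forming and breaking bonds have made 48% of their change in bond order on average at the transition state. As to the position of the saddle point, the blind forecast that the transition state would be central holds: this is a central transition state.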